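`C=C[C:6]#[N+:7][O-:5].C[N:2]=[CH2:3]`

Notes for later. Two bonds have to form, C6-N2 and O5-C3, in `C=C[C:6]#[N+:7][O-:5].C[N:2]=[CH2:3]>>C=C[C:6]1=[N:7][O:5][CH2:3][N:2]1C`. N2-C3 drops to a single bond, and C6-N7 drops to a double bond. As drawn, from left to right, this step is a 1,3-dipolar cycloaddition of a nitrile oxide to an imine.

Reading the left side: `C=C[C:6]#[N+:7][O-:5]` carries a vinyl group on C6, a formal plus charge on N7 and a formal minus charge on O5. The partner, `[CH2:3]=[N:2]C`, has a methyl group on N2 and a methylene end at C3. N2 has to reach C6, and C3 has to reach O5. The right side, `C=C[C:6]1=[N:7][O:5][CH2:3][N:2]1C`, is a five-membered ring of C6, N7, O5, C3 and N2. It has no formal charges left, and the vinyl and methyl groups stay on C6 and N2.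

Things to pin down: how high is the barrier for this step, and what energy lies between the two sides? How far do those numbers differ from level to level?

The saddle point and the minima on both sides were optimised at B3LYP-D3(BJ)/def2-SVP, and the other two levels are single points on those structures. Here the level is B3LYP-D3(BJ)/def2-SVP in the gas phase, energies are told in electronic energy and a barrier is measured from the separated molecules, save where something else is named. To reach the ring, the step has to clear a barrier of 5.5 kcal/mol in electronic energy above the separated molecules at B3LYP-D3(BJ)/def2-SVP in the gas phase. Between the two sides, the calculation has a -38.6 kcal/mol reaction energy in electronic energy between the separate, relaxed molecules of the two sides at B3LYP-D3(BJ)/def2-SVP in the gas phase.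

Now the single points, taking the level with the basis set kept and the functional swapped: PBE0-D3(BJ)/def2-SVP. For the saddle point, this single point yields a barrier of 5.9 kcal/mol in electronic energy above the separated molecules at PBE0-D3(BJ)/def2-SVP//B3LYP-D3(BJ)/def2-SVP in the gas phase. The two sides then stand apart by a -45.3 kcal/mol reaction energy in electronic energy between the separate, relaxed molecules of the two sides at PBE0-D3(BJ)/def2-SVP//B3LYP-D3(BJ)/def2-SVP in the gas phase. In electronic energy in the gas phase, the change from B3LYP-D3(BJ)/def2-SVP to PBE0-D3(BJ)/def2-SVP//B3LYP-D3(BJ)/def2-SVP moves the barrier, counted from the separated molecules, by 0.4 kcal/mol: the two values count as about the same.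

The remaining single point is at B3LYP/6-31G(d), where the basis set changes as well. The saddle point now comes out with a barrier of 11.0 kcal/mol in electronic energy above the separated molecules at B3LYP/6-31G(d)//B3LYP-D3(BJ)/def2-SVP in the gas phase. For the whole step, the calculation has a -34.7 kcal/mol reaction energy in electronic energy between the separate, relaxed molecules of the two sides at B3LYP/6-31G(d)//B3LYP-D3(BJ)/def2-SVP in the gas phase. In electronic energy in the gas phase, the change from B3LYP-D3(BJ)/def2-SVP to B3LYP/6-31G(d)//B3LYP-D3(BJ)/def2-SVP raises the barrier, counted from the separated molecules, by 5.5 kcal/mol.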